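`[F:1][C:4][F:9].CC(C)(c1ccccc1)[C:6]#[CH:8]>>CC(C)(c1ccccc1)[C:6]1=[CH:8][C:4]1([F:1])[F:9]`

`[F:1][C:4][F:9].CC(=O)C(C)(C)[C:6]#[CH:8]>>CC(=O)C(C)(C)[C:6]1=[CH:8][C:4]1([F:1])[F:9]`

The two reactions drawn here belong to one class: read from left to right, each is an addition of a singlet carbene to an alkyne (a cyclopropene forms).

Both reactions share the carbene partner, difluorocarbene, in which the divalent carbon C4 carries the fluorine atoms F1 and F9, and both alkynes have a terminal triple bond between C6 and C8. C8 bears a hydrogen atom; C6 bears a quaternary carbon with two methyl groups. C4 becomes bonded to both alkyne carbons: C4-C8 and C4-C6 form. C8-C6, triple in the alkyne, is a double bond in the product. No bond breaks in the drawing. The one change lies on the quaternary carbon. In the phenyl member its remaining substituent is a phenyl ring, attached through a ring carbon; in the acetyl member it is an acetyl group, a ketone attached through its carbonyl carbon, which also carries a methyl group. The changed group is attached to no reacting atom: the quaternary carbon stands between it and C6, and C8 lies one bond beyond. Each product is a cyclopropene, a three-membered carbon ring. Its ring atoms are C4, C6 and C8: C4 holds F1 and F9, C8 keeps its hydrogen atom, and C6 keeps the quaternary carbon with its phenyl ring or acetyl group.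

No structure is optimised anew for either level: the geometries are those of B3LYP-D3(BJ)/def2-SVP; a barrier means, for both members, the height above the separated molecules; no lower barrier is named where the two lie within 1.0 kcal/mol; all barriers here are electronic energies in the gas phase. The phenyl member's barrier stands at 5.7 kcal/mol and the acetyl member's at 3.7 kcal/mol at B3LYP-D3(BJ)/def2-SVP, a gap of 2.0 kcal/mol with the acetyl member as the lower. For the phenyl member the barrier at ωB97M-V/def2-TZVP is 12.2 kcal/mol, for the acetyl member it is 11.3 kcal/mol: 0.9 kcal/mol apart, and so too close to call. From B3LYP-D3(BJ)/def2-SVP to ωB97M-V/def2-TZVP the phenyl member's barrier moves by +6.5 kcal/mol and the acetyl member's by +7.6 kcal/mol: the gap (the acetyl member's barrier less the phenyl member's) goes from -2.0 kcal/mol to -0.9 kcal/mol and so moves by 1.1 kcal/mol. Taking the counted pairs of the class together, 84 pairs of 41 reactions, 6.6 kcal/mol is the median size of a barrier's move and 0.3 kcal/mol that of a gap's; eight of ten gaps move by 0.7 kcal/mol or less; 36 of the pairs have a gap that is called at B3LYP-D3(BJ)/def2-SVP: at ωB97M-V/def2-TZVP the order is kept in 22 of these, turned round in none and too close to call in 14; the class's count takes in this pair too. When a further pair of the class is taken up, the gap at ωB97M-V/def2-TZVP is usually found within 0.7 kcal/mol of the gap at B3LYP-D3(BJ)/def2-SVP; a single barrier is another matter: its median move, 6.6 kcal/mol, is at least twice the gap's, 0.3 kcal/mol; how true either level is lies outside these numbers. Here the gap moves by 1.1 kcal/mol, which is beyond the allowance of 0.7 kcal/mol; the order of the two is called at B3LYP-D3(BJ)/def2-SVP and too close to call at ωB97M-V/def2-TZVP.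

How often such an estimate holds was counted on some computed cases of the class; for further cases it may hold less often.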